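Which groups sit on or next to the reacting atoms of `CO[B:6](OC)[CH2:3]/[CH:2]=[CH:1]/Cl.[CH2:7]=[O:8]>>CO[B:6](OC)[O:8][CH2:7][C@H:1](Cl)[CH:2]=[CH2:3]`? B6 bears two methoxy groups and the methylene carbon C3. C3 is bonded to C2, and C2 is joined by a double bond to C1, which bears a chlorine atom and a hydrogen. The chlorine and C3 are drawn trans across that double bond. C7 bears two hydrogens and is joined by a double bond to O8.

The step drawn here, read from left to right, is an allylboration of an aldehyde.

What stands on each side? On the left are two molecules: the chlorinated allyl boronic ester `CO[B:6]([CH2:3]/[CH:2]=[CH:1]/Cl)OC` and formaldehyde `[CH2:7]=[O:8]`. On the right is one molecule, `[CH2:3]=[CH:2][C@@H:1](Cl)[CH2:7][O:8][B:6](OC)OC`. In it, B6 is bonded to three oxygen atoms, O8 and those of the two methoxy groups. O8 is bonded to the methylene carbon C7, and C7 to C1. C1 is a stereocentre, drawn as one enantiomer, and bears the chlorine, a hydrogen and a vinyl group made up of C2 and C3.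

Which bonds differ between the sides? C1-C7 and B6-O8 are new, and C3-B6 is gone. C2-C3 rises to a double bond. C1-C2 drops to a single bond, and O8-C7 drops to a single bond.

Only the level of the energy changes: the geometries are those of B3LYP-D3(BJ)/def2-SVP; electronic energies in the gas phase are used throughout; by reaction energy is meant the difference between the separate, relaxed molecules of the two sides. At B3LYP/def2-SVP this step's reaction energy is -47.2 kcal/mol; at B3LYP-D3(BJ)/def2-SVP it is -51.5 kcal/mol; that is a shift of -4.3 kcal/mol. Among the 98 steps counted for this class, the shift has its median at -5.9 kcal/mol; -7.0 kcal/mol to -4.7 kcal/mol holds eight of ten; among those counted, this step lies over that span. With a further step of this class in hand, the estimate of the reaction energy at B3LYP-D3(BJ)/def2-SVP is the value at B3LYP/def2-SVP less 5.9 kcal/mol; the margin is 1.2 kcal/mol (how far the span above reaches from its median); it is the shift's spread that the margin measures: how near either level comes to the true value is another matter. Applied to this step, the rule turns -47.2 kcal/mol into -53.1 kcal/mol (less 5.9 kcal/mol); the calculation at B3LYP-D3(BJ)/def2-SVP has -51.5 kcal/mol, a gap of 1.6 kcal/mol, outside the margin.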